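`FC(F)(F)[N+:4]#[C-:10].CS[c:1]1[n:11][n:6][c:8](SC)[n:2][n:7]1`

Notes to self on the isocyanide and the tetrazine. The ring carbons C1 and C8 of the tetrazine each carry a methylthio group, and each sits between two ring nitrogens: C1 between N7 and N11, C8 between N2 and N6. The isocyanide carbon C10 is bonded only to N4, and N4 holds the trifluoromethyl group; formally N4 is positive and C10 negative. The step as drawn: `FC(F)(F)[N+:4]#[C-:10].CS[c:1]1[n:11][n:6][c:8](SC)[n:2][n:7]1>>CS[C@@:1]12/[C:10](=[N:4]\C(F)(F)F)[C@@:8](SC)([N:6]=[N:11]1)[N:2]=[N:7]2`

As drawn, from left to right, this step is a [4+1] cycloaddition of an isocyanide to a 1,2,4,5-tetrazine.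

Reading the two sides: C10-C1 and C10-C8 form, two new bonds on one carbon, and C10 ends up as a one-atom bridge between C1 and C8. N7-N2 and N6-N11 are drawn as double bonds in the product. C1-N7, C1-N11, N2-C8 and C8-N6 are drawn as single bonds there. C10-N4 is a double bond on the product side, with N4 still holding the trifluoromethyl group. The methylthio groups stay on C1 and C8.

Open questions. How high is the barrier to bring C10 onto both ring carbons? How much does that number differ from one level to the next? And what sign does the energy of the whole change carry at each level?

The saddle point and the minima on both sides were optimised at B3LYP-D3(BJ)/def2-SVP, and every other level below is a single point on those geometries. Here the level is B3LYP-D3(BJ)/def2-SVP in the gas phase, energies are told in electronic energy and a barrier is measured from the separated molecules, save where something else is named.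

Barriers first. At the geometry's own level, the calculation finds a barrier of 17.9 kcal/mol in electronic energy above the separated molecules at B3LYP-D3(BJ)/def2-SVP in the gas phase. The first single point yields a barrier of 21.2 kcal/mol in electronic energy above the separated molecules at B3LYP-D3(BJ)/def2-TZVP//B3LYP-D3(BJ)/def2-SVP in the gas phase. A new functional enters with a barrier of 13.1 kcal/mol in electronic energy above the separated molecules at PBE0-D3(BJ)/def2-SVP//B3LYP-D3(BJ)/def2-SVP in the gas phase. That functional on the other basis set brings a barrier of 15.8 kcal/mol in electronic energy above the separated molecules at PBE0-D3(BJ)/def2-TZVP//B3LYP-D3(BJ)/def2-SVP in the gas phase. The third functional has a barrier of 23.1 kcal/mol in electronic energy above the separated molecules at M06-2X/def2-TZVP//B3LYP-D3(BJ)/def2-SVP in the gas phase.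

Now the whole change, from the two reactants to the bridged product, in the same sequence. The start is a reaction energy of -3.6 kcal/mol in electronic energy between the separate, relaxed molecules of the two sides at B3LYP-D3(BJ)/def2-SVP in the gas phase. Next comes a reaction energy of 0.4 kcal/mol in electronic energy between the separate, relaxed molecules of the two sides at B3LYP-D3(BJ)/def2-TZVP//B3LYP-D3(BJ)/def2-SVP in the gas phase. The new functional brings a reaction energy of -12.5 kcal/mol in electronic energy between the separate, relaxed molecules of the two sides at PBE0-D3(BJ)/def2-SVP//B3LYP-D3(BJ)/def2-SVP in the gas phase. Its other basis set has a reaction energy of -9.7 kcal/mol in electronic energy between the separate, relaxed molecules of the two sides at PBE0-D3(BJ)/def2-TZVP//B3LYP-D3(BJ)/def2-SVP in the gas phase. The third functional closes the series with a reaction energy of -1.5 kcal/mol in electronic energy between the separate, relaxed molecules of the two sides at M06-2X/def2-TZVP//B3LYP-D3(BJ)/def2-SVP in the gas phase.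

Last, each barrier set against the geometry's own level, again in that sequence. For the first single point, in electronic energy in the gas phase, the change from B3LYP-D3(BJ)/def2-SVP to B3LYP-D3(BJ)/def2-TZVP//B3LYP-D3(BJ)/def2-SVP raises the barrier, counted from the separated molecules, by 3.3 kcal/mol. For the next one, in electronic energy in the gas phase, the change from B3LYP-D3(BJ)/def2-SVP to PBE0-D3(BJ)/def2-SVP//B3LYP-D3(BJ)/def2-SVP lowers the barrier, counted from the separated molecules, by 4.8 kcal/mol. Then, in electronic energy in the gas phase, the change from B3LYP-D3(BJ)/def2-SVP to PBE0-D3(BJ)/def2-TZVP//B3LYP-D3(BJ)/def2-SVP lowers the barrier, counted from the separated molecules, by 2.1 kcal/mol. And for the third functional, in electronic energy in the gas phase, the change from B3LYP-D3(BJ)/def2-SVP to M06-2X/def2-TZVP//B3LYP-D3(BJ)/def2-SVP raises the barrier, counted from the separated molecules, by 5.2 kcal/mol.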